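`CC(=O)[N-:2][N+:6](C)=[CH2:9].C[C:3]#[C:5]c1ccoc1>>CC(=O)[N:2]1[N:6](C)[CH2:9][C:5](c2ccoc2)=[C:3]1C`

`CC(=O)[N-:2][N+:6](C)=[CH2:9].C[C:3]#[C:5]CC#N>>CC(=O)[N:2]1[N:6](C)[CH2:9][C:5](CC#N)=[C:3]1C`

The two reactions drawn here belong to one class: read from left to right, each is a 1,3-dipolar cycloaddition of an azomethine imine to an alkyne.

In the 3-furyl member and the cyanomethyl member alike, the azomethine imine is one and the same molecule, `[CH2:9]=[N+:6](C)[N-:2]C(C)=O`. Its three reacting atoms run N2, N6, C9: N2 carries the negative formal charge and an acetyl group, N6 carries the positive formal charge and a methyl group, and C9 is a methylene end joined to N6 by a double bond. Each alkyne has the triple bond C5-C3, with a methyl group on C3. Two bonds form in each reaction, C9-C5 and N2-C3, and no bond is drawn as breaking. C9-N6 drops to a single bond, and C5-C3 goes from a triple to a double bond. The one group that is changed sits on C5, an atom that gains a bond. In the 3-furyl member, `C[C:3]#[C:5]c1ccoc1`, C5 is bonded directly to a carbon of a furan ring. In the cyanomethyl member, `C[C:3]#[C:5]CC#N`, C5 is bonded to a methylene group that bears a cyano group. Each product has a five-membered ring of N2, N6, C9, C5 and C3, with the two nitrogens adjacent and the double bond between C5 and C3. The acetyl group stays on N2, the methyl groups stay on N6 and C3, and C9 is the ring's methylene: `CC(=O)N1C(C)=C(c2ccoc2)CN1C` from the 3-furyl member, `CC(=O)N1C(C)=C(CC#N)CN1C` from the cyanomethyl member.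

At 1.0 kcal/mol or less a gap counts as too close to call; every barrier below is an electronic energy in the gas phase; one set of geometries, from B3LYP-D3(BJ)/def2-SVP, serves both levels; the zero of both barriers is the separated molecules.

The 3-furyl member comes to a barrier of 10.7 kcal/mol at B3LYP-D3(BJ)/def2-SVP, the cyanomethyl member to one of 8.1 kcal/mol; the gap is 2.6 kcal/mol, and the lower barrier is the cyanomethyl member's.

The 3-furyl member's barrier stands at 15.3 kcal/mol and the cyanomethyl member's at 13.7 kcal/mol at ωB97M-V/def2-TZVP: the two lie 1.6 kcal/mol apart, and the cyanomethyl member has the lower barrier.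

Set against B3LYP-D3(BJ)/def2-SVP, ωB97M-V/def2-TZVP moves the 3-furyl member's barrier by +4.6 kcal/mol and the cyanomethyl member's by +5.6 kcal/mol: the gap (the cyanomethyl member's barrier less the 3-furyl member's) goes from -2.6 kcal/mol to -1.6 kcal/mol and so moves by 1.0 kcal/mol.

Over 150 counted pairs, made of 171 reactions of this class, the same change of level moves a barrier by 5.2 kcal/mol in the median and a pair's gap by 0.3 kcal/mol, sizes without sign; eight of ten gaps move by 0.8 kcal/mol or less; where the gap is called at B3LYP-D3(BJ)/def2-SVP, in 104 pairs, the order holds at ωB97M-V/def2-TZVP in 97, turns in none and is too close to call in 7; this pair is one of those counted.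

If a further pair of this class is in question, the estimate of the gap at ωB97M-V/def2-TZVP is the gap at B3LYP-D3(BJ)/def2-SVP, to within 0.8 kcal/mol in eight cases of ten; a single barrier is another matter: its median move, 5.2 kcal/mol, is at least twice the gap's, 0.3 kcal/mol; what is counted is what the change of level does to a pair's gap, not the error of either level.

Here the gap moves by 1.0 kcal/mol, which is beyond the allowance of 0.8 kcal/mol; and the order stands: the lower barrier is the cyanomethyl member's at B3LYP-D3(BJ)/def2-SVP and at ωB97M-V/def2-TZVP.

How often such an estimate holds was counted on some computed cases of the class; for further cases it may hold less often.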